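The bonds to be made in `O=c1o[cH:5][cH:4][cH:9][c:1]1F.CS[C:2]#[CH:8]>>CS[C:2]1=[CH:8][C@:1]2(F)C(=O)O[C@H:5]1[CH:4]=[CH:9]2` are C1-C8 and C5-C2. The step drawn here, read from left to right, is a Diels-Alder reaction of a 2-pyrone with an alkyne. The pyrone `O=c1o[cH:5][cH:4][cH:9][c:1]1F` is a six-membered ring of five carbons and one oxygen, with a carbonyl carbon standing between the ring oxygen and C1. C1 carries the fluorine, C5 is bonded to the ring oxygen and carries a hydrogen, and C4 and C9, each with a hydrogen, link C5 to C1. The alkyne `[CH:8]#[C:2]SC` has its triple bond at C2-C8, with the sulfur of a methylthio group on C2 and a hydrogen on C8. As drawn, C8 bonds to the fluorine-bearing C1, and the sulfur-bearing C2 bonds to C5. No bond is broken outright; the other changes are changes of bond order. The triple bond C2-C8 of the alkyne is a double bond in the product `CS[C:2]1=[CH:8][C@@:1]2(F)[CH:9]=[CH:4][C@@H:5]1OC2=O`. C4-C9 rises to a double bond, and C1-C9 and C4-C5, double in the pyrone, each drops to a single bond. The product is bicyclic, with C1 and C5 as bridgeheads joined by three bridges: C8 and C2, C9 and C4, and the carbonyl carbon and ring oxygen. C1 bears the fluorine and C5 a hydrogen. Reaction energies are differences between the separate, relaxed molecules of the two sides; both levels are run on one set of geometries, from B3LYP-D3(BJ)/def2-SVP; all energies are electronic energies in the gas phase. The reaction energy of this step is -40.6 kcal/mol at B3LYP-D3(BJ)/def2-SVP, -34.0 kcal/mol at B3LYP-D3(BJ)/def2-TZVP: the reaction energy shifts by +6.6 kcal/mol. Within the class, over 389 counted steps, the shift has a median of +7.0 kcal/mol, eight of ten from +6.3 kcal/mol to +8.0 kcal/mol; this step is among those counted and lies inside that span. For a further step of this class, the class's rule gives that step's reaction energy at B3LYP-D3(BJ)/def2-TZVP as the one at B3LYP-D3(BJ)/def2-SVP plus 7.0 kcal/mol; 1.0 kcal/mol is the margin (how far that span reaches from its median); what the margin covers is the shift's spread among the counted steps, not the error of either level. This step by the rule: -40.6 kcal/mol plus 7.0 kcal/mol comes to -33.6 kcal/mol, where B3LYP-D3(BJ)/def2-TZVP gives -34.0 kcal/mol, 0.4 kcal/mol away, inside the margin. With the geometries unchanged, a better level, ωB97M-V/def2-TZVP, gives this step a reaction energy of -42.8 kcal/mol.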